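In the reaction `O=[S@@:3]1[O:2][CH2:5][CH:4]=[CH:1][C@@H:7]1c1c(F)c(F)c(F)c(F)c1F>>O=[S:3]=[O:2].Fc1c(F)c(F)c(/[CH:7]=[CH:1]\[CH:4]=[CH2:5])c(F)c1F`, the ring carbon C7 carries a pentafluorophenyl group and is bonded to S3. The methylene carbon C5 is bonded to O2, S3 carries a second oxygen as a terminal atom, and a double bond joins C4 and C1. S3, O2, C5, C4, C1 and C7 make up a six-membered ring.

As drawn, from left to right, this step is a retro-hetero-Diels-Alder loss of sulfur dioxide from a sultine to a diene.

Comparing the two sides, C7-S3 and C5-O2 break, C7-C1, C4-C5 and O2-S3 each rise to a double bond, and C1-C4 drops to a single bond. The transition state is exo, and its reacting atoms form a ring of six atoms.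

The forecaster reasoned that the C7-S3 and C5-O2 bonds were weak and that the growing conjugation of the diene would help. It reasoned that the pentafluorophenyl group would stabilise partial positive or radical-like character at C7. It thought that the same group would conjugate with the new C7-C1 double bond. One would therefore expect a low barrier. The forecaster expected an uphill reaction in electronic energy because two sigma bonds would be traded for a diene pi bond and a stronger sulfur-oxygen pi bond. It expected the diene as drawn to lack the full conjugation of its other double-bond isomer.

For the numbers, barriers are counted from the reactant at its lowest located minimum; unless something else is named they are given in electronic energy, in the gas phase, at ωB97M-V/def2-TZVP//B3LYP-D3(BJ)/def2-SVP. The calculation finds a barrier of 29.3 kcal/mol in electronic energy above the reactant at its lowest located minimum at ωB97M-V/def2-TZVP//B3LYP-D3(BJ)/def2-SVP in the gas phase. Concerning the height of this climb, the blind forecast of 19.0 kcal/mol for the barrier in electronic energy above the reactant at its lowest located minimum at ωB97M-V/def2-TZVP//B3LYP-D3(BJ)/def2-SVP in the gas phase was 10.3 kcal/mol too low.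

The same saddle point can be quoted in other kinds of energy. With zero-point energy included, the figure is a barrier of 27.6 kcal/mol in electronic energy with zero-point energy above the reactant at its lowest located minimum at ωB97M-V/def2-TZVP//B3LYP-D3(BJ)/def2-SVP in the gas phase. The free energy of activation is the Gibbs energy of the transition state relative to the reactant, the quantity that a rate expression takes. The harmonic treatment gives a barrier of 28.1 kcal/mol in free energy (harmonic, 1 atm) above the reactant at its lowest located minimum at ωB97M-V/def2-TZVP//B3LYP-D3(BJ)/def2-SVP in the gas phase. The treatment of the low modes gives a barrier of 27.7 kcal/mol in free energy (low modes after Grimme, 1 atm) above the reactant at its lowest located minimum at ωB97M-V/def2-TZVP//B3LYP-D3(BJ)/def2-SVP in the gas phase.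

Turning to the level of theory, the barrier in electronic energy above the reactant at its lowest located minimum in the gas phase, always with the saddle point and the minima on both sides as optimised at B3LYP-D3(BJ)/def2-SVP, comes to 19.2 kcal/mol at B3LYP-D3(BJ)/def2-SVP, 30.4 kcal/mol at M06-2X/6-31G(d), 28.4 kcal/mol at ωB97X-D/6-311+G(d,p), 28.6 kcal/mol at ωB97X-D/def2-TZVP and 29.3 kcal/mol at ωB97M-V/def2-TZVP.

Solvent comes last: going from the gas phase to a conductor-like polarizable continuum model of acetonitrile at B3LYP-D3(BJ)/def2-SVP, in electronic energy, raises the barrier, counted from the reactant at its lowest located minimum, by 1.3 kcal/mol.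

The step leads to a 4.1 kcal/mol reaction energy in electronic energy between the minima at the two ends of the path at ωB97M-V/def2-TZVP//B3LYP-D3(BJ)/def2-SVP in the gas phase. Full separation brings a 6.4 kcal/mol reaction energy in electronic energy between the separate, relaxed molecules of the two sides at ωB97M-V/def2-TZVP//B3LYP-D3(BJ)/def2-SVP in the gas phase. The blind forecast of 4.0 kcal/mol for the reaction energy in electronic energy between the separate, relaxed molecules of the two sides at ωB97M-V/def2-TZVP//B3LYP-D3(BJ)/def2-SVP in the gas phase was 2.4 kcal/mol too low.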